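Two bonds have to be made in `C[C:8](C)=[N+:2]=[N-:7].CO[C:4](C)=[CH2:9]>>CO[C@:4]1(C)[N:7]=[N:2][C:8](C)(C)[CH2:9]1`: C8-C9 forms and N7-C4 forms. As drawn, from left to right, this step is a 1,3-dipolar cycloaddition of a diazo compound to an alkene. As drawn, nothing has to be broken outright; two bonds give up bond order instead: C8-N2 drops to a single bond, and C9-C4 drops to a single bond.

The diazo compound is a chain of three atoms: C8, N2 and N7. C8 carries two methyl groups and no hydrogen, and it is double-bonded to N2. N2 carries a formal plus charge and is also double-bonded to N7, the end atom, which carries a formal minus charge. The alkene has its double bond between C4 and C9. C9 is a methylene end with two hydrogens. C4 carries a methoxy group through its oxygen, a methyl group and no hydrogen.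

The two ends of the three-atom chain, C8 and N7, are the atoms that meet the two alkene carbons. The pairing as drawn puts C8 on the methylene end, C9, and N7 on C4, the carbon with the oxygen. N2 takes on no new partner. The methoxy group and all three methyl groups stay untouched, and every atom of the two molecules is still there on the right-hand side.

The product `CO[C@@:4]1(C)[CH2:9][C:8](C)(C)[N:2]=[N:7]1` has a ring of five atoms, closed by the two new bonds, with a nitrogen-nitrogen double bond in it and no formal charge on either nitrogen. C8 now bears two methyl groups, N2 and C9. C4 bears the methoxy group, the methyl group, N7 and C9, and it is drawn as a stereocentre with one configuration.

B3LYP-D3(BJ)/def2-SVP for energies, geometries and harmonic frequencies alike, ideal gases at 298.15 K and 1 atm each; in this class two molecules meet at the saddle point, and barriers count from the separated molecules. The Gibbs free energy of activation is the electronic barrier plus the changes in zero-point energy and thermal enthalpy, plus the entropy term, which is minus the temperature times the change in entropy. In electronic energy 14.8 kcal/mol, in free energy 28.5 kcal/mol: this reaction's correction comes to +13.7 kcal/mol. The entropy term alone comes to +13.3 kcal/mol: at the saddle point two molecules move as one unit, and free motion has turned into vibration. 641 reactions counted for the class: a median correction of +14.4 kcal/mol, four in five between +13.4 kcal/mol and +15.5 kcal/mol; here it lies inside that range. Among these reactions a correction of +14.4 kcal/mol brought the electronic barrier to the one in free energy, within a margin of 1.1 kcal/mol, in at least four cases in five. For this reaction the sum is 29.2 kcal/mol, the computed barrier 28.5 kcal/mol: a gap of 0.7 kcal/mol, inside the margin.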